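`CN(C)C(=O)[N-:7]/[N+:9](C)=[N:5]/C.C[C:1]#[CH:2]>>CN(C)C(=O)[N:7]1[N:9](C)[N:5](C)[CH:2]=[C:1]1C`

`C/[N:5]=[N+:9](\C)[N-:7]c1cccc(Cl)c1.C[C:1]#[CH:2]>>C[N:5]1[N:9](C)[N:7](c2cccc(Cl)c2)[C:1](C)=[CH:2]1`

The two reactions shown share their class: either one, taken from left to right as drawn, is a 1,3-dipolar cycloaddition of an azimine to an alkyne.

In the dimethylcarbamoyl member and the 3-chlorophenyl member alike, the left-hand side holds the same alkyne, with a methyl group on C1 and a hydrogen on C2, and an azimine with a chain of three nitrogen atoms: N5, which bears a methyl group; N9, which bears a methyl group and a formal positive charge; and N7, which bears a formal negative charge. The right-hand side of each reaction holds one neutral molecule, a five-membered ring made up of N7, N9, N5, C2 and C1. This ring has two bonds that the left-hand side lacks: N5-C2 and N7-C1. N5-N9 drops to a single bond. C1-C2 is triple on the left-hand side and double on the right-hand side. No connection between labelled atoms is gone; the two formal charges are. The one group that is changed sits on N7, an atom whose bonds change, on both sides. In the dimethylcarbamoyl member, N7 carries the carbonyl carbon of a dimethylcarbamoyl group, whose two methyl groups stand on the amide nitrogen, two bonds away from N7. In the 3-chlorophenyl member, N7 carries a ring carbon of a 3-chlorophenyl group, whose chlorine stands at the meta position. On the right-hand side, the same group is also next to C1, the ring atom that bears the methyl group of the alkyne.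

The structures of reactants and products were optimised once, in the gas phase, and both media use them; a reaction energy is, for both members, the difference between the separate, relaxed molecules of the two sides, left-hand side subtracted from right-hand side; a difference of 1.0 kcal/mol or less is too close to call; above that, the lower reaction energy is the more negative or less positive one; the four reaction energies are electronic energies, computed at B3LYP-D3(BJ)/def2-SVP. Taken in the gas phase, the reaction energy is -58.4 kcal/mol in the dimethylcarbamoyl member's case and -64.0 kcal/mol in the 3-chlorophenyl member's; the two differ by 5.6 kcal/mol, with the 3-chlorophenyl member the lower. The reaction energies in a conductor-like polarizable continuum model of acetonitrile are -51.2 kcal/mol (the dimethylcarbamoyl member) and -55.0 kcal/mol (the 3-chlorophenyl member); the difference comes to 3.8 kcal/mol, and the lower value belongs to the 3-chlorophenyl member. Run the 3-chlorophenyl member's reaction forwards and the dimethylcarbamoyl member's backwards, on paper: the energy of that exchange is the 3-chlorophenyl member's reaction energy less the dimethylcarbamoyl member's. Putting the conductor-like model of acetonitrile in place of the gas phase shifts the dimethylcarbamoyl member's reaction energy by +7.2 kcal/mol and the 3-chlorophenyl member's by +9.0 kcal/mol: the difference goes from -5.6 kcal/mol to -3.8 kcal/mol, a change of 1.8 kcal/mol. From 377 reactions of this class 570 pairs were formed and counted: signs aside, the median is 6.7 kcal/mol for a reaction energy's shift and 1.4 kcal/mol for a difference's change, and 3.1 kcal/mol bounds the change in eight pairs out of ten; a lower member can be named in the gas phase in 447 pairs: in the conductor-like model of acetonitrile the same member is lower in 399, the other in 4, and the call is too close in 44; that count includes this pair. In the case of one more pair from this class, take the difference as it stands in the gas phase and use that value in the conductor-like model of acetonitrile: eight pairs out of ten stay within 3.1 kcal/mol; in 399 of the 447 ranked pairs the lower member stays the same; for a single reaction energy the median shift is 6.7 kcal/mol, two times the difference's 1.4 kcal/mol or more; the 3.1 kcal/mol reflects how the differences scatter, not how accurate the continuum model is. The rule, applied to this pair, misses by 1.8 kcal/mol, within the 3.1 kcal/mol allowed; the ranking is the same both times: the 3-chlorophenyl member lies lower in the gas phase and in the conductor-like model of acetonitrile.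

How often such an estimate holds was counted on some computed cases of the class; for further cases it may hold less often.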